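Question: for the fragmentation `[H]/N=C(\C)C[C:2](=[N:6]/[H])/[C:4](C)=[N:5]/[H]>>[H]/N=C(\C)C[C:2]#[N:6].C[C-:4]=[NH2+:5]`, what does a reader of the bare structures say about the barrier, about the two bonds to H6 and about the look of the transition state, and what does the calculation give on each point?

The forecaster's first thought was that the reactant should fall apart into two molecules by handing a hydrogen from one imine nitrogen to its neighbour. The forecaster pictured H6, N6, C2, C4 and N5 as a five-membered arrangement. The forecaster judged that the smaller product would be a high-energy species. It reasoned that a carbon-carbon bond would be given up for one further pi bond in the cyano group and some support from the nitrogen lone pair. The barrier was expected to stand above that cost. The forecaster thought that the angle at H6 would be sharply bent, and it reasoned that this should add to the barrier. For a step of that kind the forecaster expected a late transition state. It reasoned that N5 should be a good base, while N6 should turn into a poor one. The forecaster concluded that N5-H6 would stand close to the length of a finished bond. It expected H6 to be distant from N6, since the fragments were thought to be separating. The remote imine arm on the methylene carbon was expected to be a spectator.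

The drawn structures themselves say this. In the reactant `[H]/N=C(\C)C[C:2](=[N:6]/[H])/[C:4](C)=[N:5]/[H]`, C2 carries the methylene group, is double-bonded to N6 and is single-bonded to C4. N6 carries H6. C4 carries a methyl group and is double-bonded to N5. In the products `[H]/N=C(\C)C[C:2]#[N:6]` and `C[C-:4]=[NH2+:5]`, N5-H6 forms, C2-C4 breaks and N6-H6 breaks. C2 and N6 are drawn as a cyano group in the product. At the transition state the reacting atoms form a ring of five atoms.

Bond orders (Wiberg, IAO basis) and IAO charges are ours, at B3LYP-D3(BJ)/def2-SVP on the geometries of the RGD1 data set. The saddle point and the energies are that set's own: electronic energies at B3LYP-D3/TZVP in the gas phase, each side as the set optimised it, each molecule on its own. The set assigned the saddle point to this reaction with a trained classifier, and it reports no path followed from it at a DFT level.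

The geometry of the saddle point comes before the energies. For the new bond to hydrogen, the optimised structure has N5-H6 measuring 1.08 Å at the transition state. On that distance, the forecast of 1.03 Å for N5-H6 came out 0.05 Å too short, which counts as a hit. The bond on the other side of H6 is the next one to look at, and the same structure shows N6-H6 measuring 1.75 Å. The forecast of 2.20 Å for N6-H6 came out 0.45 Å too long. The carbon-carbon bond completes the geometry, with C2-C4 measuring 1.92 Å.

The bond orders describe the same picture in another measure. The analysis assigns a bond order of 0.70 for N5-H6, a bond order of 0.18 for N6-H6 and a bond order of 0.51 for C2-C4. The bond that becomes the cyano group has a bond order of 2.39 for C2-N6. How much of its change has each bond made? In shares, N5-H6 has made 78% of its change in bond order, and N6-H6 has made 80% of its change in bond order. For the carbon-carbon bond, C2-C4 has made 47% of its change in bond order. Set against the two bonds to hydrogen, at the transition state, C2-C4 is less advanced than N5-H6, and at the transition state, N6-H6 is further along than C2-C4. Over all of them, the three forming and breaking bonds have made 68% of their change in bond order on average at the transition state. As to where the saddle point stands between the two sides, the blind forecast that the transition state would be late holds: the saddle point is late.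

Now the energies. The two products come out with a reaction energy of 41.9 kcal/mol. For the back reaction there is a 5.3 kcal/mol reverse barrier above the separate products. In the forward direction the calculation finds a 47.2 kcal/mol barrier above the reactant. Against this number, the blind forecast of 80.0 kcal/mol for the barrier came out 32.8 kcal/mol too high.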